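I begin where the forecaster began. The forecaster thought of the whole anion on seeing these structures: `Cc1c2CCC(C)(C)[N+](=Cc2cc(C)c1[O-])[O-:8].[CH2:1]([Br:7])C=C>>[CH2:1]([O:8][N+]1=Cc2cc(C)c([O-])c(c2CCC1(C)C)C)C=C.[Br-:7]`. The drawing shows a displacement of halide from an alkyl halide by an anion.

I read the drawing and commit to it. Two bonds change. O8-C1 forms and C1-Br7 breaks. The allyl bromide carries Br7 on C1. O8 sits on the ring nitrogen of the substrate. In the products O8 is bonded to C1, and Br7 stands alone as bromide.

Now the forecaster's reasoning, step by step. The forecaster reasoned that the phenoxide charge would run through the ring onto O8. The forecaster judged O8 to be a delocalized oxygen nucleophile. It should be stronger than a neutral nitrone and less reactive than a localized alkoxide. The forecaster reasoned that the vinyl group next to C1 would help through overlap of its pi system. The forecaster assumed that the gem-dimethyl carbon near O8 would cost little. The forecaster reasoned that alkylating O8 would give an alkoxy iminium unit rescued only by the phenoxide. That should leave the step close to energy-neutral. Such a balance should give a roughly central and slightly late transition state. C1-Br7 should be stretched there. O8-C1 should be partly formed there.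

That is the forecast. I turn to the numbers and write each one down before I go on.

The coordinates and energies were taken from a neural network potential, OrbMol v2. One convention comes with them: counting starts at the two partners' complex, in gas-phase electronic energy, if nothing else is said.

How high is the step? The calculation finds a barrier of 12.9 kcal/mol. The blind guess of 15.0 kcal/mol for the barrier lay 2.1 kcal/mol too high. The path started from a single starting conformer.

Bonds next. Bond orders (Wiberg) and charges stem from GFN2-xTB. How far have the two bonds changed? I write down a bond order of 0.29 for O8-C1 at the saddle point and a bond order of 0.48 for C1-Br7.

Then the three atoms in the reacting line. I note an angle O8-C1-Br7 of 164° in the transition structure.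

Now the lengths, one bond at a time. I take the bond that forms. The product has O8-C1 measuring 1.44 Å at the path's product end. Beside it I set an O8-C1 distance of 2.06 Å in the transition state. The guess of 2.00 Å for O8-C1 turned out 0.06 Å too short.

I take the bond that breaks. The reactant side has C1-Br7 of length 1.97 Å at the start of the path. Beside it I set a C1-Br7 distance of 2.42 Å at the saddle. The forecast of 2.42 Å for C1-Br7 turned out right to the printed digit. The potential imitates ωB97M-V in def2-TZVPD.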